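`CO[C:2](=O)[C@:6]1(C)[CH:9]=[CH:1][C:3](OC(C)C)=[CH:4]1>>CO[C:2](=O)[C@@H:4]1[C:6](C)=[CH:9][CH:1]=[C:3]1OC(C)C`

`CO[C:2](=O)[C@@:6]1(C)[CH:9]=[CH:1][C:3](c2cc(F)cc(F)c2)=[CH:4]1>>CO[C:2](=O)[C@H:4]1[C:6](C)=[CH:9][CH:1]=[C:3]1c1cc(F)cc(F)c1`

The two reactions shown share their class: either one, taken from left to right as drawn, is a [1,5]-sigmatropic shift of an acyl group around a cyclopentadiene ring.

Both reactions rest on one skeleton: a five-membered carbon ring that carries a methyl group and a methyl ester group. On the left-hand side of each reaction, the ring runs through C6, C9, C1, C3 and C4 and closes back on C6. There C6 is the saturated ring atom: it bears the methyl group and the ester group, the latter joined through its carbonyl carbon C2. On the right-hand side, C4 is the saturated ring atom, bearing its hydrogen and the ester group, and C6 bears the methyl group alone. The right-hand side has a new bond, C2-C4, and C2-C6 is lost. In the ring, C1-C9 drops to a single bond, C4-C3 drops to a single bond, C6-C9 rises to a double bond and C3-C1 rises to a double bond. The one group that is changed stands on C3. In the isopropoxy member it is an isopropoxy group, joined to C3 through its oxygen atom; in the 3,5-difluorophenyl member it is a 3,5-difluorophenyl ring, joined to C3 through a ring carbon that bears no fluorine. On both sides of each reaction, this group stands on an atom of two ring bonds that change, and directly next to C4, the atom of the new bond to C2. C4 lies between C3 and C6, the atom of the lost bond.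

Both reaction energies are defined alike: the difference between the reactant and the product, each at its lowest located minimum, with the left-hand side subtracted; reaction energies are ranked with their signs, the more negative being the lower, and not ranked at 1.0 kcal/mol or less apart; what is compared throughout is the reaction energy at B3LYP-D3(BJ)/def2-SVP in the gas phase; structures are not part of the comparison: reactants and products are those of B3LYP-D3(BJ)/def2-SVP, and so are the harmonic frequencies; free energy is meant at 298.15 K, with each molecule as an ideal gas at 1 atm. For the reaction energy in electronic energy the calculation returns -3.6 kcal/mol for the isopropoxy member and -6.8 kcal/mol for the 3,5-difluorophenyl member; the 3,5-difluorophenyl member's reaction energy is the lower of the two, by 3.2 kcal/mol. In free energy, -3.9 kcal/mol is computed as the reaction energy of the isopropoxy member, -5.3 kcal/mol as that of the 3,5-difluorophenyl member: a difference of 1.4 kcal/mol, and the 3,5-difluorophenyl member lies lower. The difference, the 3,5-difluorophenyl member's reaction energy less the isopropoxy member's, is what a formal exchange would cost or give: the 3,5-difluorophenyl member's reaction forwards together with the isopropoxy member's backwards. The shifts from electronic energy to free energy are -0.3 kcal/mol (the isopropoxy member) and +1.5 kcal/mol (the 3,5-difluorophenyl member); the difference between the two changes by 1.8 kcal/mol, from -3.2 kcal/mol to -1.4 kcal/mol. From 121 reactions of this class 126 pairs were formed and counted: a pair's difference changes by a median of 0.4 kcal/mol, against 0.8 kcal/mol for a reaction energy alone, both as sizes; in eight pairs out of ten the change is 1.1 kcal/mol or less; a lower member can be named in electronic energy in 60 pairs: in free energy the same member is lower in 49, the other in none, and the call is too close in 11; this pair was itself counted. Looking ahead to the next pair of this class, carry the difference in electronic energy over unchanged; eight times out of ten the difference in free energy lies within 1.1 kcal/mol of that; the lower member stays the lower in 49 of 60 pairs that can be ranked; for a single reaction energy the median shift is 0.8 kcal/mol, two times the difference's 0.4 kcal/mol or more; what is measured is the change of the kind of energy, not the error of the harmonic treatment. This pair: a change of 1.8 kcal/mol in the difference, outside the 1.1 kcal/mol that covers eight pairs in ten; and the 3,5-difluorophenyl member keeps the lower reaction energy from electronic energy to free energy.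

How often such an estimate holds was counted on some computed cases of the class; for further cases it may hold less often.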